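The bonds that form and break are the place to begin, and they are read from the two drawings: the first reaction is `C[CH:4]([NH:7][N:2]=O)[CH3:11]>>[H]/[N:7]=[CH:4]/C.O=[N:2][CH3:11]`, the second reaction `C#C[CH2:3][NH:6]O>>C#C/[C-:3]=[NH+:6]\O.[H][H]`. The first reaction breaks two bonds and forms one. In the nitroso compound on its left, C4-C11 breaks, N7-N2 breaks and C11-N2 forms. In the same step, C4-N7 rises to a double bond. The second reaction likewise breaks two bonds and forms one. On the methylene carbon of the second reaction, C3-H3a breaks and C3-H3b breaks, and H3a-H3b forms. In the same step, C3-N6 rises to a double bond.

The reactant on the left of the first reaction is a small nitroso compound that bears an isopropyl group. Its central carbon, C4, carries one hydrogen and two methyl groups, of which C11 is the labelled carbon, and its fourth bond runs to N7. N7 bears one hydrogen and is joined to N2, and N2 holds the double bond to the oxygen atom. Along the bonds, the reacting atoms run in the order C11, C4, N7, N2. The two ends of that sequence, C11 and N2, stand three bonds apart in the reactant, and the new bond joins them. Read as a whole, C11 changes partner, from C4 to N2, while C4 and N7 stay bonded and each gives up one neighbour. The right-hand side holds two molecules. One is a small imine: C4 keeps its hydrogen and its unlabelled methyl group and now carries the double bond to N7, which keeps its own hydrogen. The other is nitrosomethane: N2 has kept its oxygen and now bears C11, with the three hydrogens of that methyl group still in place. Neither product carries a formal charge, and the eight bonds to hydrogen of the reactant all stand on the right-hand side.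

The reactant on the left of the second reaction is a chain of three carbon atoms that ends in nitrogen. An ethynyl group with its terminal hydrogen is joined to the methylene carbon C3, C3 is joined to N6, and N6 bears one hydrogen and a hydroxyl group. The reacting atoms here are C3, N6 and the two hydrogens H3a and H3b, and both of these hydrogens sit on C3. The right-hand side again holds two molecules. One is dihydrogen, made of H3a and H3b alone. The other keeps every heavy atom of the reactant: the ethynyl group stands unchanged, N6 keeps its hydrogen and its hydroxyl group, and C3, now bare of hydrogen, carries the double bond to N6. As drawn, that product has a formal negative charge on C3 and a formal positive charge on N6, and it is neutral overall. The carbon-carbon triple bond and the nitrogen-oxygen single bond are drawn alike on both sides.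

Laid side by side, the two drawings share a count of changes: each reaction breaks two bonds, forms one and takes one bond up to double order. They part in what those bonds join. In the first reaction every reacting atom is a heavy atom, and the bonds that break link carbon to carbon and nitrogen to nitrogen. In the second reaction the bonds that break link carbon to hydrogen, and the bond that forms links hydrogen to hydrogen. The first reaction divides its heavy atoms between two products, whereas the second leaves all of them in one. The nitroso group and the second nitrogen atom belong to the first reaction alone, the ethynyl and hydroxyl groups to the second alone. Read as a pair, one or more of the bonds that form or break in the second reaction end at a hydrogen atom, in the first reaction none does; both start from one molecule and end as more than one; the two are paired because their electronic barriers lie within 5.0 kcal/mol, their heavy atoms within three, they share no molecule and are not of one class.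

The calculation treats each reaction as one step, with one transition state between the reactant and its products. The first reaction passes through a ring of four atoms at that transition state. Those four are C4, N7, N2 and C11. The second reaction has another shape there: C3, H3a and H3b form a ring, and C3-N6 lies outside it. Each barrier is counted from the minimum at the reactant end of the path; all stand at ωB97M-V/def2-TZVP on geometries from B3LYP-D3(BJ)/def2-SVP in the gas phase. A frequency calculation at B3LYP-D3(BJ)/def2-SVP gives the zero-point and thermal terms; the temperature is 298.15 K. The barrier of the first reaction, kind by kind, in kcal/mol: 80.9 (electronic energy), 77.3 (with zero-point energy), 77.5 (enthalpy), 77.2 (free energy, harmonic, 1 atm), 77.2 (free energy, low modes after Grimme, 1 M). For the second reaction, in kcal/mol: 81.8 in electronic energy, 75.1 with zero-point energy, 75.3 as an enthalpy, 74.9 as a free energy (harmonic, 1 atm), 74.9 as a free energy (low modes after Grimme, 1 M).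

Both reactants are neutral, and each holds three carbon atoms. A move of the standard state from 1 atm to 1 M changes neither free-energy barrier: one species goes in and one saddle point comes out in each reaction. Apart from the standard state, the last step moves the first reaction's barrier by 0.0 and the second's by 0.0 kcal/mol: the low modes' treatment after Grimme.

The two barriers, within 1.0 kcal/mol of each other in electronic energy, lie 2.3 kcal/mol apart in free energy (low modes after Grimme, 1 M), the first reaction's the higher. Zero-point energy changes the first reaction's barrier less the second's by +3.1, the step to enthalpy by 0.0, the step to free energy by +0.1 and the last step by 0.0 kcal/mol: +3.2 kcal/mol in all, from -0.9 kcal/mol in electronic energy to +2.3 kcal/mol in free energy (low modes after Grimme, 1 M); a plus raises the first reaction's barrier against the second's. Of the four steps zero-point energy moves the gap most; that step leads in 81 of every 100 pairs of this kind (a hydrogen at the changing bonds in one reaction alone; both from one molecule to more than one) drawn as this one is, computed alike, in which one step leads at all. Zero-point energy shifts the second reaction's barrier by -6.7 and the first reaction's by -3.6 kcal/mol; 3.1 kcal/mol lies between the two steps, and the lower one is the second reaction's.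

C3-H3a sits on the methylene carbon C3 of the second reaction as drawn, between the ethynyl group and N6. Above 2,500 cm-1 the first reaction has eight modes in the reactant and eight at the saddle point, the second five and three; in both the first count equals the number of bonds to hydrogen atoms; C3-H3a and C3-H3b, the two bonds to hydrogen that break in the second reaction, stand beside two such modes that are missing at its saddle point; the first reaction has no bond to hydrogen that breaks and keeps every such mode. With the bonds to hydrogen on one side and everything else on the other, the first reaction's zero-point step has -0.2 from the modes above 2,500 cm-1 and -3.4 kcal/mol from all other modes together, the second's -8.5 and +1.8 kcal/mol: the part of the modes above 2,500 cm-1 is the lower in the second reaction, by 8.3 kcal/mol. H3a and H3b mark the second reaction of this pair, and as in 82 of 100 pairs of this kind, the reaction with a hydrogen among the atoms whose bonds form or break has the lower zero-point step; this share is counted over all pairs of the kind, and asks only which zero-point step is the lower. The modes above 2,500 cm-1 are the stretches of the bonds to hydrogen; in the second reaction the two bonds to hydrogen that break have no such stretch at the saddle point, and these stretches' zero-point energy comes off the barrier; all other modes together take back 5.2 kcal/mol of the 8.3 kcal/mol that the modes above 2,500 cm-1 put between the two zero-point steps.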